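What has to happen to the bonds when this reaction runs as drawn, `O=[C:5]1[CH2:2][C:9](c2ncco2)=[C:8](C(F)(F)F)[CH2:1][O:3]1>>O=[C:5]=[O:3].FC(F)(F)[C:8]([C:9](c1ncco1)=[CH2:2])=[CH2:1]`, and what sits at each of the atoms that take part?

Two bonds have to break, C2-C5 and C1-O3, and the drawing shows no new bond between atoms that were apart in the reactant.

As drawn, from left to right, this step is a retro-hetero-Diels-Alder loss of carbon dioxide from a 3,6-dihydro-2-pyranone to a diene.

Start with the reactant, `O=[C:5]1[CH2:2][C:9](c2ncco2)=[C:8](C(F)(F)F)[CH2:1][O:3]1`. Its six-membered ring runs C5, C2, C9, C8, C1, O3 and back to C5. C5 is the carbonyl carbon: it holds a doubly bonded oxygen outside the ring and a single bond to the ring oxygen O3. C2 and C1 are both methylene groups. C9 and C8 share the ring's carbon-carbon double bond. C9 carries an oxazole ring, joined through the carbon that lies between that ring's nitrogen and oxygen, and C8 carries the trifluoromethyl group.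

Now the two fragments. C5 and O3 leave as one molecule, carbon dioxide, `O=[C:5]=[O:3]`, and in it O3-C5 rises to a double bond. The remaining four carbons of the ring make up the diene, `[CH2:2]=[C:9]([C:8](=[CH2:1])C(F)(F)F)c1ncco1`. In the diene, C2-C9 rises to a double bond, C8-C1 rises to a double bond, and C9-C8 drops to a single bond. C2 and C1 are its two methylene ends.

A barrier is counted from the reactant at its lowest located minimum; the barriers told here are electronic energies, all at B3LYP-D3(BJ)/def2-SVP; the structures are the gas-phase ones throughout, and a solvent model is laid on them in single-point calculations.

For this step a barrier of 38.7 kcal/mol in a conductor-like polarizable continuum model of acetonitrile stands beside one of 39.5 kcal/mol in the SMD (solvation model based on density) continuum model of acetonitrile: a change of +0.8 kcal/mol.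

Taking the 493 counted steps of the class together, the median of the shifts is +0.7 kcal/mol, and +0.3 kcal/mol to +1.1 kcal/mol is the span of eight in ten; this step, itself counted, lies within that span.

Should a further step of the class come up, its barrier in the conductor-like model of acetonitrile plus 0.7 kcal/mol stands for the one in the SMD model of acetonitrile, the margin being 0.4 kcal/mol, the span's greatest distance from the median; what the margin covers is the shift's spread among the counted steps, not a model's error; with 0.4 kcal/mol of margin on 0.7 kcal/mol, eight cases of ten share the sign of the shift, while its size runs from +0.3 kcal/mol to +1.1 kcal/mol.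

Carried out on this step, the rule gives 38.7 kcal/mol plus 0.7 kcal/mol, that is 39.4 kcal/mol, beside 39.5 kcal/mol computed in the SMD model of acetonitrile, and that leaves 0.1 kcal/mol, inside the margin; with nothing added the gap would be 0.8 kcal/mol.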